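The groups on the reacting atoms can be read straight off the drawing of the step: `C/[N:6]=[C:8](\N)[NH:1][C:7](=O)O>>[H]/[N:1]=[C:8](\N)[N:6](C)[C:7](=O)O`. This step is classed by the bonds that change in it: a carbon-nitrogen bond forms, a carbon-nitrogen bond breaks, a carbon-nitrogen single bond becomes a double bond and a carbon-nitrogen double bond becomes a single bond; the other members are steps that start from one molecule, taken from a public data set and computed anew, that share this pattern. The class takes in which changing bonds share an atom and leaves out all else in a structure; in size the members go up to 9 non-hydrogen atoms. The reactant is a guanidine with a carboxylic acid group on one nitrogen. Its carbon C8 carries three nitrogens: an amino group and N1 by single bonds, and N6 by a double bond. N6 bears a methyl group and no hydrogen. N1 bears one hydrogen and C7, the carbon of the carboxylic acid group, which carries a carbonyl oxygen and a hydroxyl group. In the reactant, C7 and N6 are joined by the chain through N1 and C8. In the step, the new bond C7-N6 forms and N1-C7 breaks. N1-C8 rises to a double bond, and C8-N6 drops to a single bond. At the saddle point the reacting atoms N1, C7, N6 and C8 form a ring of four atoms. In the product, N6 bears the methyl group and the carboxylic acid group, and N1 bears its one hydrogen and a double bond to C8. B3LYP-D3(BJ)/def2-SVP, gas phase, for energies, geometries and harmonic frequencies alike; in this class one molecule passes through the saddle point, and both barriers count from the minimum at the reactant end of the path. Zero-point energy is what a molecule's vibrations keep at absolute zero; a barrier takes in its change from starting point to saddle point. For this step the calculation gives 33.0 kcal/mol in electronic energy and 31.4 kcal/mol with zero-point energy: its correction is -1.6 kcal/mol. Counted over 76 of the class's steps, the correction has a median of -2.2 kcal/mol; the middle four fifths reach from -3.1 kcal/mol to -1.5 kcal/mol; the step told here lies inside that range. The rule to carry over: electronic barrier less 2.2 kcal/mol gives the barrier with zero-point energy, within 0.9 kcal/mol for at least four in five counted steps. Checked on this step itself: 30.8 kcal/mol from the rule, 31.4 kcal/mol from the calculation, a distance of 0.6 kcal/mol, inside the margin.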